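Let us start with what is drawn. In `C[CH:1]=[N+:9]=[N-:6]` a methyl group sits on C1, and C1 is joined through N9 to the end nitrogen N6. In `CC/[CH:8]=[CH:5]/C=O` an ethyl group sits on C8 and the aldehyde group sits on C5. The product `CC[C@H:8]1[C@@H:1](C)[N:9]=[N:6][C@@H:5]1C=O` is a five-membered ring. C1-C8 forms and N6-C5 forms, and C8-C5 and C1-N9 each drop to a single bond.

Before any number, the forecast. The forecaster reasoned that the aldehyde group would make the alkene a good partner for the dipole. It reasoned that the methyl group on the dipole carbon would help the same way. The ethyl group was expected to push the barrier up somewhat. The forecaster thought that the cost of distorting both partners would still be the main part of the climb. The forecaster argued that the reaction energy should be strongly negative, since it expected two pi bonds to be traded for two sigma bonds.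

Now we need a convention: what follows is electronic energy at ωB97M-V/def2-TZVP on geometries from B3LYP-D3(BJ)/def2-SVP in the gas phase wherever nothing else is named, with each barrier counted from the separated molecules. For this saddle point we write on the board a 9.8 kcal/mol barrier in electronic energy above the separated molecules at ωB97M-V/def2-TZVP//B3LYP-D3(BJ)/def2-SVP in the gas phase. The blind forecast of 14.0 kcal/mol for the barrier in electronic energy above the separated molecules at ωB97M-V/def2-TZVP//B3LYP-D3(BJ)/def2-SVP in the gas phase came out 4.2 kcal/mol too high. Across the whole step the calculation gives a -35.2 kcal/mol reaction energy in electronic energy between the separate, relaxed molecules of the two sides at ωB97M-V/def2-TZVP//B3LYP-D3(BJ)/def2-SVP in the gas phase. On that side of the ledger, the blind forecast of -38.0 kcal/mol for the reaction energy in electronic energy between the separate, relaxed molecules of the two sides at ωB97M-V/def2-TZVP//B3LYP-D3(BJ)/def2-SVP in the gas phase came out 2.8 kcal/mol too low.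

The same saddle point carries other numbers. With vibrations at rest included, we have an 11.6 kcal/mol barrier in electronic energy with zero-point energy above the separated molecules at ωB97M-V/def2-TZVP//B3LYP-D3(BJ)/def2-SVP in the gas phase. The thermal step beyond that leads to a 10.8 kcal/mol barrier in enthalpy above the separated molecules at ωB97M-V/def2-TZVP//B3LYP-D3(BJ)/def2-SVP in the gas phase. Here we find a 24.4 kcal/mol barrier in free energy (harmonic, 1 atm) above the separated molecules at ωB97M-V/def2-TZVP//B3LYP-D3(BJ)/def2-SVP in the gas phase. The free energy of activation is the difference in free energy between the transition state and the chosen starting point, and it is the quantity that enters a rate constant. Changing the standard state leaves us with a 22.5 kcal/mol barrier in free energy (harmonic, 1 M) above the separated molecules at ωB97M-V/def2-TZVP//B3LYP-D3(BJ)/def2-SVP in the gas phase. Treating the low modes differently, we get a 23.0 kcal/mol barrier in free energy (low modes after Grimme, 1 M) above the separated molecules at ωB97M-V/def2-TZVP//B3LYP-D3(BJ)/def2-SVP in the gas phase.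

Finally, from where do we count? If the two partners meet and settle together, the computed climb is a 12.8 kcal/mol barrier in electronic energy above the complex of the two partners at ωB97M-V/def2-TZVP//B3LYP-D3(BJ)/def2-SVP in the gas phase.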